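Start with what the drawing itself will support, and with nothing beyond it. In `CC(=O)/[CH:4]=[S+:7]/[O-:5]` the carbon C4 carries one hydrogen and a carbonyl group that ends in a methyl group; C4 is double-bonded to S7, which bears a formal positive charge, and S7 is bonded to O5, which bears a formal negative charge. In `CS[CH:1]=[CH2:6]` the carbon C1 carries a methylthio group and one hydrogen, and the far end of the double bond, C6, is a methylene end. The whole change as drawn is `CC(=O)/[CH:4]=[S+:7]/[O-:5].CS[CH:1]=[CH2:6]>>CS[C@@H:1]1[O:5][S:7][C@H:4](C(C)=O)[CH2:6]1`. Read the two sides against each other. Two bonds form: C4-C6 and O5-C1. C4-S7 drops to a single bond, and C6-C1 drops to a single bond. On the right, the carbonyl group stays on C4 and the methylthio group stays on C1, both now on a ring of five atoms: C1, O5, S7, C4 and C6. Neither S7 nor O5 carries a formal charge on that side.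

The step drawn here, read from left to right, is a 1,3-dipolar cycloaddition of a sulfine (a thiocarbonyl oxide) to an alkene. This sulfine has two forms, and this step starts from the one with the larger group on carbon across from the oxygen; its barrier and reaction energy count from that form alone. The transition state on this path is endo, with methylthio as the reference group, and s-trans at the carbonyl group on C4. The drawing stops there; height and timing have to come from the calculation. Here energies are given in electronic energy at B3LYP-D3(BJ)/def2-SVP in the gas phase and a barrier is counted from the complex of the two partners, unless something else is named. Also, by bond order is meant the Wiberg bond order in the IAO basis.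

Take C4 and C6, then O5 and C1: how far apart does each pair stand at the opening of the stretch in which the bonds change, and at what energy? 1% of the way along the stretch of the path in which the bonds change, the electronic energy at B3LYP-D3(BJ)/def2-SVP in the gas phase lies 3.7 kcal/mol above the complex of the two partners; C4-C6 measures 2.57 Å (bond order 0.11), O5-C1 measures 2.91 Å (0.04). Where, then, does the transition state lie? The transition state is reached at 30% of the stretch of the path in which the bonds change. How high does it stand? The calculation gives an 11.3 kcal/mol barrier in electronic energy above the complex of the two partners at B3LYP-D3(BJ)/def2-SVP in the gas phase. Beside it stands a 16.7 kcal/mol barrier in electronic energy above the complex of the two partners at ωB97M-V/def2-TZVP//B3LYP-D3(BJ)/def2-SVP in the gas phase. Back to the atoms at that same spot: what do C4-C6 and O5-C1 show there? 30% of the way along the stretch of the path in which the bonds change, the electronic energy at B3LYP-D3(BJ)/def2-SVP in the gas phase lies 11.3 kcal/mol above the complex of the two partners; C4-C6 measures 1.96 Å (bond order 0.54), O5-C1 measures 2.75 Å (0.17). At 30% of that stretch the path is not yet at its end: the energy there lies 46.3 kcal/mol above the minimum at the product end of the path. The calculation finds a reaction energy that comes to -35.0 kcal/mol in electronic energy between the minima at the two ends of the path at B3LYP-D3(BJ)/def2-SVP in the gas phase.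

Is the transition state early or late, and judged by what? Early or late is judged here by the bond orders: on average the two forming bonds have come 34% of their way at the transition state (early under 40%, late over 60%), which makes it early; the place on the way, in per cent of the stretch, is a second measure. And the two forming bonds, C4-C6 and O5-C1: do they change together or one after the other? Along the path O5-C1 lags behind C4-C6. How far apart on the stretch do they make their change? C4-C6 has made half of its change by 29% of the stretch of the path in which the bonds change, and O5-C1 has made half of its change by 72% of that stretch. The path runs in two stages through a single transition state, with no minimum between them. A basis as small as def2-SVP describes oxidised sulfur poorly. This step's reaction energy is better taken from ωB97M-V/def2-TZVP, which on the same geometries gives -31.5 kcal/mol.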